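`C/[N+:1]([O-:2])=[CH:5]/c1ccccc1F.FC(F)(F)OC[C:9]#[CH:8]`

Start with the ring of five atoms in which the bonds change: C5, N1, O2, C8 and C9. Keep the whole step in front of you as we go: `C/[N+:1]([O-:2])=[CH:5]/c1ccccc1F.FC(F)(F)OC[C:9]#[CH:8]>>C[N:1]1[O:2][CH:8]=[C:9](COC(F)(F)F)[C@H:5]1c1ccccc1F`. As drawn, from left to right, this step is a 1,3-dipolar cycloaddition of a nitrone to an alkyne.

What do you see on the left? Take `C/[N+:1]([O-:2])=[CH:5]/c1ccccc1F`. N1 is drawn with a plus sign and carries a methyl group, O2 is drawn with a minus sign, and N1 is double-bonded to C5, which holds one hydrogen and a benzene ring bearing a fluorine. Now take `FC(F)(F)OC[C:9]#[CH:8]`. C8 is the terminal carbon of the triple bond and holds one hydrogen. C9 is its neighbour and holds a methylene group, which leads through an oxygen to a trifluoromethyl group.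

What has to happen to reach the right-hand side? Compare `C[N:1]1[O:2][CH:8]=[C:9](COC(F)(F)F)[C@H:5]1c1ccccc1F`. Two bonds form, C5-C9 and O2-C8. C5-N1 drops to a single bond. C9-C8, drawn triple on the left, is drawn double on the right. The plus and minus signs are gone. O2 ends up on the terminal carbon C8, and C5 on C9, the carbon with the side chain, so a ring of five closes through N1, O2, C8, C9 and C5.

Two conventions now. For all that comes, unless the sentence names something else, read every energy as electronic energy at B3LYP-D3(BJ)/def2-SVP in the gas phase and every barrier as measured from the complex of the two partners. Also, the bond orders are of Wiberg's kind, in the IAO basis.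

Keep your eyes on C5 and C9, and on O2 and C8. At 26% of the stretch of the path in which the bonds change, the electronic energy at B3LYP-D3(BJ)/def2-SVP in the gas phase is 14.3 kcal/mol above the complex of the two partners, with C5-C9 at 2.45 Å (bond order 0.14), O2-C8 at 2.17 Å (0.20).

Where does the transition state lie? The transition state lies at 43% of the stretch of the path in which the bonds change.

How high is it? The calculation gives a barrier that comes to 17.0 kcal/mol in electronic energy above the complex of the two partners at B3LYP-D3(BJ)/def2-SVP in the gas phase. Beside that stands a barrier that comes to 19.4 kcal/mol in electronic energy above the complex of the two partners at ωB97M-V/def2-TZVP//B3LYP-D3(BJ)/def2-SVP in the gas phase.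

How far have the two forming bonds come there? The two forming bonds have made 33% of their change in bond order at the transition state, on average: by that measure (under 40% early, over 60% late) it is early; where it lies on the way, in per cent of the stretch, is another measure. As for the profile, the path has a single stage.

Now look once more at C5 and C9, and at O2 and C8. At 98% of the stretch of the path in which the bonds change, the electronic energy at B3LYP-D3(BJ)/def2-SVP in the gas phase is 25.8 kcal/mol below the complex of the two partners, with C5-C9 at 1.62 Å (bond order 0.91), O2-C8 at 1.41 Å (1.02). The point at 98% of that stretch is not the path's end: its energy stands 11.7 kcal/mol above the minimum at the product end of the path. The step comes with a reaction energy of -37.5 kcal/mol in electronic energy between the minima at the two ends of the path at B3LYP-D3(BJ)/def2-SVP in the gas phase.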